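`COc1ccccc1[CH2:6][CH2:3][S@@:9](C)=[O:1]>>COc1ccccc1[CH:6]=[CH2:3].C[S:9][OH:1]`

`C[S@@:9](=[O:1])[CH2:3][CH2:6]c1cccc(C#N)c1>>C[S:9][OH:1].N#Cc1cccc([CH:6]=[CH2:3])c1`

The pair shown is made of two reactions of a single class: from left to right as drawn, a sulfoxide syn elimination each time.

The single change between the two structures is the aryl group on C6: a ring with a methoxy group in the 2-methoxyphenyl member, a ring with a cyano group in the 3-cyanophenyl member. On the left-hand side of each reaction stands one molecule, a sulfoxide, in which S9 bears a methyl group, O1 and C3, and C3 is joined to C6, which holds H6 and the ring. On the right-hand side stand two molecules: an aryl alkene made up of the ring, C6 and C3, and a small sulfur compound in which S9 bears the methyl group and O1, with the former H6 on O1. For both members, H6-O1 is the new bond, while H6-C6 and C3-S9 are gone. C6-C3 rises to a double bond, and the sulfur-oxygen bond, drawn double on the left, is drawn single on the right. The aryl group stands directly on C6, an atom whose bonds change, on both sides. The methoxy group sits on the ring carbon next to the one bearing C6; the cyano group sits with one ring carbon between it and the carbon bearing C6.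

A difference of 1.0 kcal/mol or less is too close to call; above that, the lower reaction energy is the more negative or less positive one; for both members the reaction energy is taken between the separate, relaxed molecules of the two sides, right-hand side less left-hand side; the structures of reactants and products were optimised once, at B3LYP-D3(BJ)/def2-SVP, and both levels use them; neither the kind of energy nor the medium changes: each number is an electronic reaction energy in the gas phase.

At M06-2X/def2-TZVP, 17.7 kcal/mol is computed as the reaction energy of the 2-methoxyphenyl member, 16.5 kcal/mol as that of the 3-cyanophenyl member; the two differ by 1.2 kcal/mol, with the 3-cyanophenyl member the lower.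

For the reaction energy at ωB97M-V/def2-TZVP the calculation returns 20.0 kcal/mol for the 2-methoxyphenyl member and 18.6 kcal/mol for the 3-cyanophenyl member: a difference of 1.4 kcal/mol, and the 3-cyanophenyl member lies lower.

On paper, the 3-cyanophenyl member's reaction forwards and the 2-methoxyphenyl member's backwards add up to an exchange, whose energy is the 3-cyanophenyl member's reaction energy less the 2-methoxyphenyl member's.

Between M06-2X/def2-TZVP and ωB97M-V/def2-TZVP the shifts in reaction energy are +2.3 kcal/mol for the 2-methoxyphenyl member, +2.1 kcal/mol for the 3-cyanophenyl member; with its sign, the difference is -1.2 kcal/mol before and -1.4 kcal/mol after the change, 0.2 kcal/mol apart.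

For this class the count runs over 72 pairs, which draw on 66 reactions: a reaction energy shifts by 1.9 kcal/mol in the median, a difference by 0.2 kcal/mol (sizes only); eight in ten differences change by 0.5 kcal/mol at most; a lower member is named at M06-2X/def2-TZVP in 51 pairs; at ωB97M-V/def2-TZVP that member stays lower in 48, gives way in none, and the call is too close in 3; this pair is part of that count.

For one more pair from the class, carry the difference at M06-2X/def2-TZVP over unchanged; eight times out of ten the difference at ωB97M-V/def2-TZVP lies within 0.5 kcal/mol of that; in 48 of the 51 ranked pairs the lower member stays the same; one reaction energy alone shifts by 1.9 kcal/mol in the median, at least double the 0.2 kcal/mol of a difference; what is measured is the change of level, not the error of either level.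

Held against that rule, this pair's difference changes by 0.2 kcal/mol, within the rule's 0.5 kcal/mol; the 3-cyanophenyl member stays the lower member, at M06-2X/def2-TZVP and at ωB97M-V/def2-TZVP.

How often such an estimate holds was counted on some computed cases of the class; for further cases it may hold less often.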